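`CC(C)(C)[C@@H:6]1[C:7](C)=[CH:1][S:5]1>>CC(C)(C)/[CH:6]=[C:7](\C)[CH:1]=[S:5]`

`CC(C)O[C@@H:6]1[C:7](C)=[CH:1][S:5]1>>CC(C)O/[CH:6]=[C:7](\C)[CH:1]=[S:5]`

Read from left to right, both reactions drawn here are of one class: each is a four-electron ring opening of a 2H-thiete.

Single change between the two: the group on C6, tert-butyl in the tert-butyl member, isopropoxy in the isopropoxy member, attached through its oxygen. Everything else in the drawings is shared. Each reactant is a four-membered ring of one sulfur and three carbons. Going round it: S5, C1, C7, C6, then back to S5. C1 and C7 share the ring double bond, C1 carries one hydrogen, C7 a methyl group, and C6 one hydrogen plus the varied group. The ring opens at S5-C6, which breaks; no new bond forms between separate atoms. C7-C6 rises to a double bond, S5-C1 rises to a double bond, and C1-C7 drops to a single bond. So the varied group stands directly on C6, one end of the breaking bond. Each product is an open chain: S5 doubly bonded to C1 at one end, C1 singly bonded to C7, which keeps its methyl group, and C7 doubly bonded to C6, which bears the varied group.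

Which barrier is the lower is said only for gaps over 1.0 kcal/mol; the zero of both barriers is the reactant at its lowest located minimum; the barriers are given in electronic energy, in the gas phase; the geometries come from B3LYP-D3(BJ)/def2-SVP for both levels.

The tert-butyl member comes to a barrier of 23.2 kcal/mol at B3LYP/def2-SVP, the isopropoxy member to one of 8.3 kcal/mol; the isopropoxy member's is the lower by 14.9 kcal/mol.

The barriers at B3LYP-D3(BJ)/def2-SVP are 24.0 kcal/mol for the tert-butyl member and 8.8 kcal/mol for the isopropoxy member: the isopropoxy member has the lower barrier, by 15.2 kcal/mol.

Set against B3LYP/def2-SVP, B3LYP-D3(BJ)/def2-SVP moves the tert-butyl member's barrier by +0.8 kcal/mol and the isopropoxy member's by +0.5 kcal/mol; the isopropoxy member's barrier less the tert-butyl member's makes a gap of -14.9 kcal/mol before the change and of -15.2 kcal/mol after, a move of 0.3 kcal/mol.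

For the 114 pairs counted in this class, which 91 reactions make up, barriers move by 0.4 kcal/mol in the median, gaps by 0.1 kcal/mol, each taken without its sign; in eight of ten pairs the gap moves by 0.4 kcal/mol at most; the order that is called at B3LYP/def2-SVP, in 71 pairs, stands at B3LYP-D3(BJ)/def2-SVP in 70, is turned round in none and is too close to call in 1; this pair is one of those counted.

If a further pair of this class is in question, carry the gap over from B3LYP/def2-SVP to B3LYP-D3(BJ)/def2-SVP unchanged and allow 0.4 kcal/mol, which covers eight cases of ten; the barriers themselves move at least twice as far: 0.4 kcal/mol in the median against 0.1 kcal/mol; these numbers leave aside how near either level comes to the truth.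

The gap of this pair moves by 0.3 kcal/mol, which lies within the 0.4 kcal/mol that covers eight cases of ten; the pair's order holds: the isopropoxy member has the lower barrier at B3LYP/def2-SVP and at B3LYP-D3(BJ)/def2-SVP.

How often such an estimate holds was counted on some computed cases of the class; for further cases it may hold less often.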